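Start with what is drawn: `C[C:8](C)=[N+:6]=[N-:3].CC(C)(C)[C:2]#[C:1]C>>CC(C)(C)[C:2]1=[C:1](C)[N:3]=[N:6][C:8]1(C)C`. The diazo compound `C[C:8](C)=[N+:6]=[N-:3]` carries two methyl groups on C8. C8 is joined to N6, and N6 to the end nitrogen N3. The alkyne `C[C:1]#[C:2]C(C)(C)C` has a methyl group on C1 and a tert-butyl group on C2, with a quaternary carbon sitting directly on the triple bond. The second reaction is `C[C:8](C)=[N+:6]=[N-:3].COC(=O)C[C:2]#[C:1]C>>COC(=O)C[C:2]1=[C:1](C)[N:3]=[N:6][C:8]1(C)C`, with the alkyne `C[C:1]#[C:2]CC(=O)OC`. The methyl group on C1 stays, and C2 now carries a (methoxycarbonyl)methyl group, with one methylene carbon between C2 and the ester group. The one change therefore sits directly on an atom that gains a bond. In both reactions C8-C2 forms and N3-C1 forms, closing a ring of five atoms. In the drawn product C2-C1 has dropped to a double bond and C8-N6 has dropped to a single bond.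

The forecaster pictured the tert-butyl group as a fixed group that could not turn aside. It reasoned that this group would meet the two methyl groups on C8 head-on in the forming bond. The forecaster expected the ester side chain to turn aside from the incoming C8. It judged that electronic effects would be small and that the contact at C8-C2 would decide the matter. The forecaster expected the (methoxycarbonyl)methyl member to have the lower barrier, and it guessed the size of the gap between the two.

Energies first: unless something else is named, barriers are counted from the complex of the two partners and given in electronic energy, in the gas phase, at ωB97M-V/def2-TZVP//B3LYP-D3(BJ)/def2-SVP. As for the calculation's order of the two members, the blind forecast that the (methoxycarbonyl)methyl member would have the lower barrier holds: the barrier in electronic energy above the complex of the two partners at ωB97M-V/def2-TZVP//B3LYP-D3(BJ)/def2-SVP in the gas phase for the (methoxycarbonyl)methyl member, 20.4 kcal/mol, is lower than that for the tert-butyl member, 23.4 kcal/mol. The blind forecast of 2.5 kcal/mol for the gap by which the (methoxycarbonyl)methyl member would lie below the other, both barriers taken in electronic energy above the complex of the two partners at ωB97M-V/def2-TZVP//B3LYP-D3(BJ)/def2-SVP in the gas phase, came out 0.5 kcal/mol too small, which counts as a hit. Set side by side in the calculation, the barrier in electronic energy above the complex of the two partners at ωB97M-V/def2-TZVP//B3LYP-D3(BJ)/def2-SVP in the gas phase of the tert-butyl member lies 3.0 kcal/mol above that of the (methoxycarbonyl)methyl member. The tert-butyl member shows a barrier of 21.7 kcal/mol in electronic energy above the complex of the two partners at B3LYP-D3(BJ)/def2-SVP in the gas phase for the tert-butyl member. The (methoxycarbonyl)methyl member shows a barrier of 19.1 kcal/mol in electronic energy above the complex of the two partners at B3LYP-D3(BJ)/def2-SVP in the gas phase for the (methoxycarbonyl)methyl member.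

Now the transition states. The group that changed sits on C2. The bond to look at now is C8-C2. In the optimised structures, C8-C2 at the transition state of the tert-butyl member, 2.42 Å, is longer than that bond at the transition state of the (methoxycarbonyl)methyl member, 2.32 Å. Then comes the other new bond, where N3-C1 at the transition state of the tert-butyl member, 2.23 Å, is shorter than that bond at the transition state of the (methoxycarbonyl)methyl member, 2.31 Å. As for the position along the path, the transition state is early in both members. Charges come next, and bond orders are Wiberg bond orders in the IAO basis and charges are IAO charges, at B3LYP-D3(BJ)/def2-SVP. On the four atoms that gain a bond, the two members are about the same in the charge on C8, the charge on N3, the charge on C2 and the charge on C1, all at the transition state.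

That leaves the end of the step, the two products. Here the reaction energy in electronic energy between the minima at the two ends of the path at ωB97M-V/def2-TZVP//B3LYP-D3(BJ)/def2-SVP in the gas phase for the tert-butyl member, -50.1 kcal/mol, is higher than that for the (methoxycarbonyl)methyl member, -54.9 kcal/mol.

Does the C8-C2 distance at the transition state go along with the barrier?

In this pair the lower barrier in electronic energy above the complex of the two partners at ωB97M-V/def2-TZVP//B3LYP-D3(BJ)/def2-SVP in the gas phase goes with the shorter C8-C2 distance at the transition state.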